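How does this ether become a ketone, how high is the climb on the way, and where does its top lie?

Begin at the reactant end of the path, with the structures as drawn: `O=[N+]([O-])c1ccc([C:5]([O:3][CH2:4][CH:2]=[CH2:1])=[CH2:8])cc1>>O=[N+]([O-])c1ccc([C:5](=[O:3])[CH2:8][CH2:1][CH:2]=[CH2:4])cc1`. Read the left side atom by atom. O3 is bonded to two carbons, C5 and C4. C5 carries the benzene ring, and the nitro group stands on the ring carbon opposite C5. C5 is also double-bonded to C8, a terminal methylene carbon. C4 is a methylene carbon joined to C2, and C2 is double-bonded to C1, another terminal methylene carbon. Written out, C8, C5, O3, C4, C2 and C1 make one open chain, with a double bond at each end and O3 in the middle.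

Now read the right side. O3 is a carbonyl oxygen on C5, and C5 still carries the ring. C8 is a methylene carbon between C5 and C1, C1 is a methylene carbon joined to C2, and C2 is double-bonded to C4, which is now the terminal carbon. The drawing therefore asks for two bond changes between the ends of the chain and its middle: C8-C1 forms and O3-C4 breaks. Along with them, C5-O3 rises to a double bond, C4-C2 rises to a double bond, C8-C5 drops to a single bond and C2-C1 drops to a single bond.

As drawn, from left to right, this step is a Claisen-type [3,3]-sigmatropic rearrangement of an allyl vinyl or allyl aryl ether, sulfide or amine.

Two conventions hold for all that comes next. The one for energies: the setting, unless another is named: electronic energy, B3LYP-D3(BJ)/def2-SVP, the gas phase, with a barrier measured from the minimum at the reactant end of the path. The one for bonds: by bond order is meant the Wiberg bond order in the IAO basis, by charge the IAO charge.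

Take the atoms C8 and C1, and the bond O3-C4: at 4% of the stretch of the path in which the bonds change, the electronic energy at B3LYP-D3(BJ)/def2-SVP in the gas phase is 14.6 kcal/mol above the minimum at the reactant end of the path, with C8-C1 at 2.72 Å (bond order 0.04), O3-C4 at 1.51 Å (0.85).

How high is the top of the climb? The climb comes out as a barrier of 27.7 kcal/mol above the minimum at the reactant end of the path, in electronic energy at B3LYP-D3(BJ)/def2-SVP in the gas phase. Beside it stands a barrier of 33.1 kcal/mol above the minimum at the reactant end of the path, in electronic energy at ωB97M-V/def2-TZVP//B3LYP-D3(BJ)/def2-SVP in the gas phase.

At the transition state the reacting atoms form a ring of six atoms, in the shape of a boat. Along the path the bonds change in one stage.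

Where does the transition state lie? The transition state comes at 42% of the stretch of the path in which the bonds change. Judged by how far the bond changes have come at the transition state, 43% on average (under 40% early, over 60% late), the transition state is central; the per cent of the stretch says where it lies on the way, which is another measure.

Return to C8-C1 and O3-C4 once more: at 97% of the stretch of the path in which the bonds change, the electronic energy at B3LYP-D3(BJ)/def2-SVP in the gas phase is 1.1 kcal/mol below the minimum at the reactant end of the path, with C8-C1 at 1.67 Å (bond order 0.91), O3-C4 at 2.42 Å (0.03).

From the point at 97% of that stretch the energy has 17.4 kcal/mol yet to fall to the minimum at the product end of the path. The step as a whole carries a reaction energy of -18.5 kcal/mol between the minima at the two ends of the path, in electronic energy at B3LYP-D3(BJ)/def2-SVP in the gas phase.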